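On the left, `C/[N:6]=[C:7](CC#N)/[CH:4]=[C:2](/C)[O:8][C:5](C)=O` has an acetyl group on O8 and a methyl group on N6. On the right, `C[N:6](/[C:7](CC#N)=[CH:4]\[C:2](C)=[O:8])[C:5](C)=O` has the acetyl group on N6, next to that methyl group. As drawn, from left to right, this step is a 1,5-shift of an acyl group from oxygen to nitrogen.

The left-hand molecule is an enol acetate joined to an imine. O8 stands on C2, which also bears a methyl group and is double-bonded to C4. C4 bears one hydrogen and is singly bonded to C7, the imine carbon. C7 carries a cyanomethyl group and is double-bonded to N6. C5, the carbonyl carbon of the acetyl group, bears its own methyl group and its own carbonyl oxygen.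

C5 passes from O8 to N6: the N6-C5 bond forms and the O8-C5 bond breaks. C2-O8 rises to a double bond, and C4-C2 drops to a single bond. C7-C4 rises to a double bond, and N6-C7 drops to a single bond. The right-hand molecule is a methyl ketone at C2, with C4 as the alkene carbon attached to it. The other alkene carbon, C7, holds the cyanomethyl group and N6, which is an amide nitrogen.

Electronic energies in the gas phase are used throughout; the geometries come from B3LYP-D3(BJ)/def2-SVP and stay the same at both levels; reaction energies are differences between the reactant and the product, each at its lowest located minimum. The reaction energy of this step is -10.9 kcal/mol at B3LYP-D3(BJ)/def2-SVP, -10.0 kcal/mol at B3LYP-D3(BJ)/def2-TZVP, a shift of +0.9 kcal/mol. Over 156 counted steps of this class, the shift has its median at +1.5 kcal/mol; +0.6 kcal/mol to +2.4 kcal/mol holds eight of ten; among those counted, this step lies inside that span. As to a further step of the class, add 1.5 kcal/mol to its reaction energy at B3LYP-D3(BJ)/def2-SVP to estimate the one at B3LYP-D3(BJ)/def2-TZVP, allowing 0.9 kcal/mol, that span's farthest reach from its median; the margin is on the shift between the two levels alone, not on how accurate either level is. For this step the rule yields -10.9 kcal/mol plus 1.5 kcal/mol, that is -9.4 kcal/mol; the calculation at B3LYP-D3(BJ)/def2-TZVP has -10.0 kcal/mol; the difference, 0.6 kcal/mol, is inside the margin.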